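`C[C:3]1=[CH:6][C:4](=O)[C@:7]1(C)c1ccoc1`

The one bond to be broken is C4-C7, and it lies in the ring of the left-hand structure: `C[C:3]1=[CH:6][C:4](=O)[C@:7]1(C)c1ccoc1>>C/[C:3]([CH:6]=[C:4]=O)=[C:7](/C)c1ccoc1`. The step drawn here, read from left to right, is an electrocyclic ring opening of a cyclobutenone to a vinylketene.

Both sides hold the same atoms: nothing enters and nothing leaves. In the starting material the four-membered ring runs C3, C6, C4, C7 and back to C3. C3 carries a methyl group and is double-bonded to C6, which carries one hydrogen. C4 is the ketone carbon, and its oxygen is the one atom it holds outside the ring. C7 is a quaternary stereocentre: it has ring bonds to C3 and C4, a methyl group, and a furan ring attached through a beta carbon of the furan. The furan atoms carry no labels, and none of the furan bonds is among those that change.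

C4-C7 breaks, and the ring opens. No bond forms between atoms that were apart. C4-C6 rises to a double bond, C3-C7 rises to a double bond, and C6-C3 drops to a single bond. On the right, C4 has double bonds to both C6 and its oxygen, the ketene end of an open chain, and C6 keeps its hydrogen. C3 bears its methyl group and that ketene chain. C7 bears its methyl group and the furan, and it has stopped being a stereocentre. The drawing puts the two methyl groups on opposite sides of C3-C7.

Counted from the minimum at the reactant end of the path: electronic energies, gas phase, geometries from B3LYP-D3(BJ)/def2-SVP throughout. From B3LYP-D3(BJ)/def2-SVP to ωB97M-V/def2-TZVP this step's barrier goes from 25.1 kcal/mol to 29.8 kcal/mol: by +4.7 kcal/mol. Over 91 steps of the class, computed alike, that change has a median of +4.1 kcal/mol; its middle eight tenths run from +2.9 kcal/mol to +5.2 kcal/mol: this step lies inside that span. For a next step of this class computed alike: add the class's median to the barrier at B3LYP-D3(BJ)/def2-SVP and allow for 1.2 kcal/mol: so near the sum came to the barrier at ωB97M-V/def2-TZVP in eight of ten or more of these steps. For this step the sum is 29.2 kcal/mol and the barrier at ωB97M-V/def2-TZVP 29.8 kcal/mol: 0.6 kcal/mol apart, within the allowance.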